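`O=C1CC[N+:1](=[CH2:4])[N-:8]1.CC(=O)O[CH:2]=[CH2:6]>>CC(=O)O[C@@H:2]1[N:8]2C(=O)CC[N:1]2[CH2:4][CH2:6]1`

`O=C1CC[N+:1](=[CH2:4])[N-:8]1.C[CH:2]=[CH2:6]>>C[C@@H:2]1[N:8]2C(=O)CC[N:1]2[CH2:4][CH2:6]1`

One class holds both reactions shown: taken from left to right as drawn, either one is a 1,3-dipolar cycloaddition of an azomethine imine to an alkene.

Same in both: the left-hand side holds one azomethine imine, a five-membered ring with a positive formal charge on N1, a negative one on N8, and a methylene end, C4, double-bonded to N1. Beside it stands an alkene, with C2 double-bonded to C6, and C6 is a terminal methylene. The right-hand side in both is a single fused bicyclic molecule, and the formal charges are gone. Two bonds are new there: C4-C6 forms, and N8-C2 forms. C4-N1 drops to a single bond, and C6-C2 drops to a single bond. A new five-membered ring closes through N1, C4, C6, C2 and N8, and it shares N1 and N8 with the old ring.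

The one changed group sits on C2. The acetoxy member has the acetoxy group there, bound through an oxygen; the methyl member has the methyl group there, bound through its carbon. On the left-hand side that group stands on an alkene carbon. On the right-hand side it stands on the same atom, now a ring carbon bonded to N8. So in each member, on both sides, the group stands directly on an atom whose bonds change.

A reaction energy is, for both members, the difference between the separate, relaxed molecules of the two sides, left-hand side subtracted from right-hand side; a difference of 1.0 kcal/mol or less is too close to call; above that, the lower reaction energy is the more negative or less positive one; the four reaction energies are computed at B3LYP-D3(BJ)/def2-SVP for the gas phase; the structures of reactants and products were optimised once, at B3LYP-D3(BJ)/def2-SVP, and their harmonic frequencies come from that level too; a molecule's zero-point-corrected energy takes in, beside the electronic energy, the energy that its harmonic vibrations keep at absolute zero.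

In electronic energy the acetoxy member shows a reaction energy of -45.4 kcal/mol, the methyl member one of -44.6 kcal/mol: a difference of 0.8 kcal/mol, too close to call.

In the zero-point-corrected energy the reaction energy of the acetoxy member is -40.4 kcal/mol and that of the methyl member -39.3 kcal/mol: a difference of 1.1 kcal/mol, and the acetoxy member lies lower.

Run the methyl member's reaction forwards and the acetoxy member's backwards, on paper: the energy of that exchange is the methyl member's reaction energy less the acetoxy member's.

As the kind of energy changes, the acetoxy member's reaction energy shifts by +5.0 kcal/mol, the methyl member's by +5.3 kcal/mol; the difference between the two changes by 0.3 kcal/mol, from +0.8 kcal/mol to +1.1 kcal/mol.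

The count for this class covers 288 pairs built from 303 reactions: 0.2 kcal/mol is the median size of a difference's change, 4.9 kcal/mol that of a reaction energy's shift; in eight pairs out of ten the change is 0.5 kcal/mol or less; a lower member can be named in electronic energy in 200 pairs: in the zero-point-corrected energy the same member is lower in 184, the other in none, and the call is too close in 16; this pair is one of the pairs counted for the class.

Looking ahead to the next pair of this class, the difference in electronic energy is kept as the estimate in the zero-point-corrected energy, with 0.5 kcal/mol either way covering eight cases out of ten; the ranking is kept in 184 of 200 ranked pairs; single reaction energies are shifted at least twice as much, 4.9 kcal/mol against 0.2 kcal/mol in the median; what is measured is the change of the kind of energy, not the error of the harmonic treatment.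

Carried over unchanged, this pair's difference would be off by 0.3 kcal/mol, within the 0.5 kcal/mol allowed; no ranking can be given in electronic energy; in the zero-point-corrected energy the acetoxy member is the lower.

How often such an estimate holds was counted on some computed cases of the class; for further cases it may hold less often.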